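Note to self on this one: the forecaster saw the drawn structures and the bonds that change, and it saw none of the calculation's numbers. The reaction as drawn is `c1(N(c2n[c:6]([Cl:8])nc3ncccc23)C)ccc(OC)c(c1)F.c1(F)cc[c:4](cc1)[O-:1]>>[c:4]1(ccc(cc1)F)[O:1][c:6]1nc(c2cccnc2n1)N(c1ccc(c(F)c1)OC)C.[Cl-:8]`.

What happens here is an attack of an anion at an aromatic carbon that bears a halogen.

Reading the drawing: C6-O1 forms between O1 of the 4-fluorophenoxide and C6 of the substrate, and C6-Cl8 breaks, which leaves chloride as the second product.

The forecaster reasoned that C6 was strongly activated. It argued that both neighbouring nitrogens could take up negative charge, and that the fused pyridine ring would add further electron demand. It expected the amino group on the other side of the ring to blunt this somewhat. The forecaster judged the 4-fluorophenoxide to be a moderate nucleophile, and it thought chloride a good leaving group. The forecaster reasoned that the barrier would have to pay for the binding between the two partners and for some disturbance of the ring. From these points the forecaster guessed a number for the barrier. The forecaster reasoned that the ring would absorb charge first, and that chloride would depart with little resistance afterwards. The forecaster expected C6-O1 to be advanced but long at the transition state, and it expected C6-Cl8 to be stretched moderately. It guessed a length for each of the two bonds.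

Now the calculation.

Energies and structures rest on a neural network potential named OrbMol v2.

Energies are gas-phase free energy (low modes after Grimme, at 298 K and 1 atm), counted from the two partners' complex, where nothing else is named.

First question: how high is the step? The computation yields a barrier of 11.0 kcal/mol. The blind guess of 12.0 kcal/mol for the barrier lay 1.0 kcal/mol too high. Overall this step has a reaction energy of -27.6 kcal/mol, between the two end minima, with the products together as one complex. The barrier comes from a single starting conformer.

Bond orders come next. GFN2-xTB yielded the Wiberg bond orders and the charges. The optimised structure shows C6-O1 with a bond order of 0.50 in the transition structure, C6-Cl8 with a bond order of 0.89 and C4-O1 with a bond order of 1.22.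

Now the lengths, one bond at a time, beginning with the new bond. The product carries a C6-O1 distance of 1.36 Å at the product end. Set beside that stands C6-O1 measuring 1.78 Å at the saddle point. The guess of 1.85 Å for C6-O1 turned out 0.07 Å too long.

Now the bond to chlorine. The substrate carries C6-Cl8 measuring 1.75 Å at the path's reactant end, and beside it stands C6-Cl8 measuring 1.79 Å at the saddle point. The guess of 2.05 Å for C6-Cl8 proved 0.26 Å too long. The potential mimics ωB97M-V/def2-TZVPD. The energy of the saddle point was lowered by three tenths of a kcal/mol, a correction fitted to DFT on similar steps.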